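`CO[B:2](OC)[CH2:6][C:9](C(F)F)=[O:7]`

The question asks how high the barrier of the step below is, and what that figure depends on. Boron B2 carries two methoxy groups and is bonded to the methylene carbon C6. C6 is joined to the carbonyl carbon C9, which also bears the carbonyl oxygen O7 and a difluoromethyl group. The reaction as drawn is `CO[B:2](OC)[CH2:6][C:9](C(F)F)=[O:7]>>CO[B:2](OC)[O:7][C:9](C(F)F)=[CH2:6]`. The step drawn here, read from left to right, is a 1,3-shift of boron from carbon to oxygen in an alpha-boryl ketone. The drawn structures show that B2-O7 forms and B2-C6 breaks, while C9-O7 drops to a single bond and C6-C9 rises to a double bond.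

The forecaster expected a single cyclic transition state. The forecaster reasoned that the two methoxy groups would make B2 a fairly weak Lewis acid. Such a boron should bind O7 less eagerly. The forecaster argued that a strong bond to boron would have to stretch before B2-O7 was well formed. The difluoromethyl group on C9 should make O7 a slightly poorer donor. It should also help the enolate-like character at C6 and C9. The forecaster judged that these two effects would largely cancel. For the overall energy, the forecaster reasoned that a boron-oxygen bond would be considerably stronger than a boron-carbon bond. The forecaster expected that gain to outweigh the cost of trading a carbonyl pi bond for a carbon-carbon pi bond. The step should then run downhill.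

Barriers are counted from the reactant at its lowest located minimum; unless something else is named they are given in electronic energy, in the gas phase, at ωB97M-V/def2-TZVP//B3LYP-D3(BJ)/def2-SVP. Counted this way, the step has a barrier of 30.1 kcal/mol in electronic energy above the reactant at its lowest located minimum at ωB97M-V/def2-TZVP//B3LYP-D3(BJ)/def2-SVP in the gas phase. The blind forecast of 24.0 kcal/mol for the barrier in electronic energy above the reactant at its lowest located minimum at ωB97M-V/def2-TZVP//B3LYP-D3(BJ)/def2-SVP in the gas phase was 6.1 kcal/mol too low.

The minimum at the reactant end of the path offers a second starting point, and from there the step has a barrier of 29.5 kcal/mol in electronic energy above the minimum at the reactant end of the path at ωB97M-V/def2-TZVP//B3LYP-D3(BJ)/def2-SVP in the gas phase.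

The level of theory comes next. Keeping the structures of the saddle point and of the minima on both sides as B3LYP-D3(BJ)/def2-SVP gave them, the barrier in electronic energy above the reactant at its lowest located minimum in the gas phase is 32.1 kcal/mol at B3LYP-D3(BJ)/def2-SVP, 31.2 kcal/mol at M06-2X/6-311+G(d,p), 29.6 kcal/mol at M06-2X/6-31G(d), 29.6 kcal/mol at PBE0-D3(BJ)/def2-TZVP and 30.1 kcal/mol at ωB97M-V/def2-TZVP. Taken shift by shift, going from B3LYP-D3(BJ)/def2-SVP to M06-2X/6-31G(d)//B3LYP-D3(BJ)/def2-SVP, in electronic energy in the gas phase, lowers the barrier, counted from the reactant at its lowest located minimum, by 2.5 kcal/mol. In the same way, going from B3LYP-D3(BJ)/def2-SVP to PBE0-D3(BJ)/def2-TZVP//B3LYP-D3(BJ)/def2-SVP, in electronic energy in the gas phase, lowers the barrier, counted from the reactant at its lowest located minimum, by 2.5 kcal/mol. The third shift is this: going from B3LYP-D3(BJ)/def2-SVP to M06-2X/6-311+G(d,p)//B3LYP-D3(BJ)/def2-SVP, in electronic energy in the gas phase, moves the barrier, counted from the reactant at its lowest located minimum, by 0.9 kcal/mol, which counts as about the same.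

The step leads to a reaction energy in electronic energy between the separate, relaxed molecules of the two sides at ωB97M-V/def2-TZVP//B3LYP-D3(BJ)/def2-SVP in the gas phase that comes to -13.4 kcal/mol. The blind forecast of -20.0 kcal/mol for the reaction energy in electronic energy between the separate, relaxed molecules of the two sides at ωB97M-V/def2-TZVP//B3LYP-D3(BJ)/def2-SVP in the gas phase was 6.6 kcal/mol too low. The path has a reaction energy in electronic energy between the minima at the two ends of the path at ωB97M-V/def2-TZVP//B3LYP-D3(BJ)/def2-SVP in the gas phase that comes to -11.0 kcal/mol. It also has a reaction energy in electronic energy between the minima at the two ends of the path at B3LYP-D3(BJ)/def2-SVP in the gas phase that comes to -12.5 kcal/mol.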